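`C[S@:1]([CH2:8][C:2](C=O)=[CH2:7])=[O:6]>>C[S:1][O:6][CH2:7][C:2](C=O)=[CH2:8]`

`C[Si](C)(C)[C:2](=[CH2:7])[CH2:8][S@:1](C)=[O:6]>>C[Si](C)(C)[C:2]([CH2:7][O:6][S:1]C)=[CH2:8]`

Each of the two reactions drawn here, read from left to right, is a [2,3]-sigmatropic rearrangement of an allylic sulfoxide or selenoxide (the Mislow-Evans type).

Both reactions work on the same skeleton, with the same labels. Sulfur S1 carries a methyl group and oxygen O6, and it is tied through the methylene carbon C8 to C2, which is double-bonded to the terminal methylene carbon C7. So each starting molecule is an allylic methyl sulfoxide, with sulfur on one end of the allyl unit. In the formyl member and the trimethylsilyl member alike, oxygen bonds to the other end of that unit: C7-O6 forms and C8-S1 breaks. In the same step, C2-C8 rises to a double bond, while C7-C2 and S1-O6 each drop to a single bond. At the transition state, S1, O6, C7, C2 and C8 form a ring of five atoms.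

The one change in the drawing is the group on C2: a formyl group in the formyl member, a trimethylsilyl group in the trimethylsilyl member. C2 is the middle carbon of the allyl unit. It makes no bond to a new atom and parts from none, and it stands next to C7 and C8, the carbons where the new bond forms and the old one breaks. Each product is an allylic methyl sulfenate ester, with the chain S1-O6-C7 and a terminal methylene at C8.

Both kinds of energy rest on the geometries computed at B3LYP-D3(BJ)/def2-SVP, and the harmonic frequencies are computed there too; the level and the medium stay the same throughout: B3LYP-D3(BJ)/def2-SVP, in the gas phase; two barriers that lie 1.0 kcal/mol or less apart count as too close to call; the zero of both barriers is the reactant at its lowest located minimum; for the free energies every molecule counts as an ideal gas at 1 atm and 298.15 K.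

For the formyl member the barrier in electronic energy is 13.2 kcal/mol, for the trimethylsilyl member it is 16.0 kcal/mol, a gap of 2.8 kcal/mol with the formyl member as the lower.

In free energy the calculation gives 12.9 kcal/mol for the formyl member and 15.3 kcal/mol for the trimethylsilyl member; the formyl member's is the lower by 2.4 kcal/mol.

Going from electronic energy to free energy, the barrier of the formyl member moves by -0.3 kcal/mol, that of the trimethylsilyl member by -0.7 kcal/mol; taken as the trimethylsilyl member's barrier less the formyl member's, the gap is +2.8 kcal/mol in electronic energy and +2.4 kcal/mol in free energy, a move of 0.4 kcal/mol.

Across 156 counted pairs of 125 reactions in this class, the same change of the kind of energy moves a barrier by 0.3 kcal/mol in the median and a pair's gap by 0.4 kcal/mol, sizes without sign; eight of ten gaps move by 0.9 kcal/mol or less; among the 86 pairs with a called gap in electronic energy the order is the same in free energy for 76, the other way round for none and too close to call for 10; the count holds this pair too.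

If a further pair of this class is in question, the gap in free energy is estimated as the gap in electronic energy, plus or minus 0.9 kcal/mol in eight cases of ten; a single barrier moves no further here than a gap: 0.3 kcal/mol in the median against 0.4 kcal/mol; how true the harmonic treatment is lies outside these numbers.

For this pair the gap's move is 0.4 kcal/mol: within the 0.9 kcal/mol of eight in ten; and the order stands: the lower barrier is the formyl member's in electronic energy and in free energy.

How often such an estimate holds was counted on some computed cases of the class; for further cases it may hold less often.

The def2-SVP basis is too small for the bonds of oxidised sulfur. Outside that comparison, on the same geometries, the more reliable ωB97M-V/def2-TZVP gives electronic barriers of 24.2 kcal/mol for the formyl member and 27.2 kcal/mol for the trimethylsilyl member.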